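`C[C:1](C)=[C:3]=O.c1csc([C:5]#[CH:9])c1`

Two methyl groups sit on C1 of the ketene `C[C:1](C)=[C:3]=O`; C1 is double-bonded to C3, and C3 carries the oxygen through another double bond. In the alkyne `c1csc([C:5]#[CH:9])c1`, C5 bears a thiophene ring, attached through the ring carbon next to sulfur, and the terminal alkyne carbon, C9, bears a hydrogen atom. C5 and C9 share a triple bond. The reaction as drawn is `C[C:1](C)=[C:3]=O.c1csc([C:5]#[CH:9])c1>>C[C:1]1(C)[C:3](=O)[CH:9]=[C:5]1c1cccs1`. As drawn, from left to right, this step is a [2+2] cycloaddition of a ketene with an alkyne to a cyclobutenone.

Each molecule brings two carbon atoms to the reaction, and each of the four reacting atoms carries something different: C1 the two methyl groups, C3 the oxygen, C5 the thiophene ring and C9 the hydrogen. Two bonds form, each joining a ketene carbon to an alkyne carbon. C1-C5 forms between the carbon with the two methyl groups and the carbon with the thiophene ring. C3-C9 forms between the carbon with the oxygen and the terminal carbon with the hydrogen. In the same step, C1-C3 drops to a single bond and C9-C5 drops to a double bond. The carbon-oxygen double bond, the thiophene ring and the methyl groups are drawn alike on both sides of the reaction. The product `C[C:1]1(C)[C:3](=O)[CH:9]=[C:5]1c1cccs1` contains a new four-membered ring of C1, C3, C9 and C5, in which C1 is a saturated carbon bearing the two methyl groups, C3 is a ring carbonyl carbon, and the double bond between C9 and C5 lies within the ring.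

Counted from the separated molecules: electronic energies, gas phase, geometries from B3LYP-D3(BJ)/def2-SVP throughout. +0.3 kcal/mol: by so much this step's barrier moves from M06-2X/def2-TZVP, 21.2 kcal/mol, to ωB97M-V/def2-TZVP, 21.5 kcal/mol. The class's own record, 70 steps computed alike: a median move of -0.8 kcal/mol, eight of ten from -1.5 kcal/mol to +0.3 kcal/mol: this step lies at the upper edge of that span. A next step of this class computed alike: its barrier at M06-2X/def2-TZVP plus the class's median, give or take 1.1 kcal/mol, is what to expect at ωB97M-V/def2-TZVP: it held in eight of ten or more of these steps. For this step the sum is 20.4 kcal/mol and the barrier at ωB97M-V/def2-TZVP 21.5 kcal/mol: 1.1 kcal/mol apart, within the allowance; with nothing added the two barriers lie 0.3 kcal/mol apart; this step is one of the 70 steps counted.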